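At the reactant end of the path two separate molecules face each other. One is `[CH:5]#[N+:3][NH-:2]`, a chain of three heavy atoms in which C5 is drawn with a triple bond to the positively charged N3, and N3 is joined to N2, which bears one hydrogen and the negative formal charge. The other is `CC(=O)N(C)[CH:1]=[CH2:8]`, an alkene whose C1 carries the nitrogen of an amide group with a methyl substituent, while C8 is an unsubstituted methylene end. The product is `CC(=O)N(C)[C@H:1]1[CH:5]=[N:3][NH:2][CH2:8]1`, a ring of five members as drawn.

Reading reactants against product gives the list of changes. C5-C1 forms, and N2-C8 forms. The triple bond C5-N3 drops to a double bond, and the alkene bond C1-C8 drops to a single bond. The amide group itself is drawn identically on both sides and takes no part in the list. The reacting atoms C5, N3, N2, C8 and C1 make up the ring of five atoms at the transition state.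

The drawings leave several matters open. Where along the path does the transition state lie? How high is it? Does either of the two new bonds have a lead over the other there? Does the path run through one stage or through several?

Two conventions are needed to follow the path. For the bonds, by bond order is meant the Wiberg bond order in the IAO basis. For the energies, barriers are counted from the complex of the two partners; unless something else is named they are given in electronic energy, in the gas phase, at B3LYP-D3(BJ)/def2-SVP.

The place to begin looking is the pair of gaps that must close, one between the two carbon atoms and one between the terminal nitrogen and the methylene carbon. In the calculation, at 2% of the stretch of the path in which the bonds change the electronic energy at B3LYP-D3(BJ)/def2-SVP in the gas phase is 10.0 kcal/mol above the complex of the two partners, with C5-C1 at 2.71 Å (bond order 0.05), N2-C8 at 2.64 Å (0.06).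

The next thing to look for is the top of the profile and the state of the same two contacts there. According to the computed path, the transition state comes at 37% of the stretch of the path in which the bonds change. At that place, at 37% of the stretch of the path in which the bonds change the electronic energy at B3LYP-D3(BJ)/def2-SVP in the gas phase is 17.1 kcal/mol above the complex of the two partners, with C5-C1 at 2.31 Å (bond order 0.28), N2-C8 at 2.28 Å (0.29). On the question of a lead, at the transition state, N2-C8 and C5-C1 are about equally far along. As to its character, judged by how far the bond changes have come, the transition state is early.

The height of this saddle point is given at two levels on the same geometry. The path itself has a barrier in electronic energy above the complex of the two partners at B3LYP-D3(BJ)/def2-SVP in the gas phase that comes to 17.1 kcal/mol. The single-point refinement yields a barrier in electronic energy above the complex of the two partners at ωB97M-V/def2-TZVP//B3LYP-D3(BJ)/def2-SVP in the gas phase that comes to 18.2 kcal/mol.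

Beyond the saddle point, attention stays with the two contacts, now asking where each passes the midpoint of its own change. For the carbon-carbon contact, C5-C1 reaches half of its change at 52% of the stretch of the path in which the bonds change. For the nitrogen-carbon contact, N2-C8 reaches half of its change at 52% of that stretch. Regarding the overall form of the profile, the path has a single stage.

What remains is the product end, where the ring of the drawn product is to be recognised in the two contacts. There, at 98% of the stretch of the path in which the bonds change the electronic energy at B3LYP-D3(BJ)/def2-SVP in the gas phase is 34.4 kcal/mol below the complex of the two partners, with C5-C1 at 1.64 Å (bond order 0.92), N2-C8 at 1.63 Å (0.92).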